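The drawing `c1ccc([C:6]#[N+:4][CH2-:3])cc1.COCC[C:5]#[CH:8]>>COCC[C:5]1=[CH:8][CH2:3][N:4]=[C:6]1c1ccccc1` places a phenyl ring on C6 and two hydrogens on C3 of the ylide, and a methoxyethyl chain on C5 and one hydrogen on C8 of the alkyne. The step drawn here, read from left to right, is a 1,3-dipolar cycloaddition of a nitrile ylide to an alkyne. In `[CH2-:3][N+:4]#[C:6]c1ccccc1` three atoms in a row carry the reaction: C6 is joined to N4 by a triple bond, N4 bears the formal positive charge, and C3, a methylene end, bears the formal negative charge. N4 carries no substituent beyond C6 and C3. In `[CH:8]#[C:5]CCOC` the triple bond C5-C8 stands at the end of the chain: C8 is the terminal carbon, and from C5 two methylene groups lead to the oxygen of a methyl ether. Two bonds form, and each joins the ylide to the alkyne: C6-C5 links the phenyl-bearing carbon to the chain-bearing alkyne carbon, and C3-C8 links the methylene end to the terminal alkyne carbon. In the same step C5-C8 drops to a double bond. The product `COCC[C:5]1=[CH:8][CH2:3][N:4]=[C:6]1c1ccccc1` carries no formal charge and holds a new five-membered ring of C5, C8, C3, N4 and C6, in which C6 is double-bonded to N4, C3 is a ring methylene between N4 and C8, and the phenyl ring and the methoxyethyl chain stand on the neighbouring ring atoms C6 and C5. In this class two molecules meet at the saddle point; its barriers here are measured from the separated molecules, at B3LYP-D3(BJ)/def2-SVP, gas phase, on that level's own geometries and harmonic frequencies. The energy that vibrations keep at absolute zero, the zero-point energy, differs between starting point and saddle point: that difference is added to the electronic barrier. In electronic energy the barrier is 5.4 kcal/mol, with zero-point energy 6.3 kcal/mol: this step's correction comes to +0.9 kcal/mol. 167 steps counted for the class: a median correction of +0.9 kcal/mol, four in five between +0.5 kcal/mol and +1.2 kcal/mol; this step's correction lies inside that range. A margin of 0.4 kcal/mol around the electronic barrier plus 0.9 kcal/mol took in at least four in five of these steps: keep it for a further step. Here: 5.4 kcal/mol plus 0.9 kcal/mol makes 6.3 kcal/mol, against 6.3 kcal/mol computed: 0.0 kcal/mol apart, inside the margin.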